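Notes for later, starting at the reactant end of the path with the two partners as drawn: `C[N+:2](=[CH2:3])[CH2-:1].C/[CH:9]=[CH:6]\OC(F)(F)F>>C[N:2]1[CH2:3][C@H:9](C)[C@H:6](OC(F)(F)F)[CH2:1]1`. The step drawn here, read from left to right, is a 1,3-dipolar cycloaddition of an azomethine ylide to an alkene.

Take the left partner, `[CH2:3]=[N+:2]([CH2-:1])C`, atom by atom. N2 carries a methyl group and the positive formal charge. It has a double bond to C3 and a single bond to C1, and C1 carries the negative formal charge. C1 and C3 are both methylene ends. The right partner is `C/[CH:9]=[CH:6]\OC(F)(F)F`. Its double bond is C9-C6. C9 bears a methyl group, and C6 bears an oxygen that in turn holds a trifluoromethyl group. As drawn, the methyl group and that oxygen stand cis across C9-C6.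

Now the other side of the arrow, `C[C@H:9]1[CH2:3][N:2](C)[CH2:1][C@H:6]1OC(F)(F)F`. Reading around the ring gives N2, C3, C9, C6, C1 and back to N2, a ring of five atoms. N2 keeps its methyl group and carries no formal charge. Two bonds form: C3-C9 and C1-C6. C3-N2 drops to a single bond, and C9-C6 drops to a single bond. C9 and C6 are stereocentres in the drawn ring. The shape of this path is endo, with the methyl group on C9 as the reference group.

Two pairs of atoms to keep in view: C3 with C9, and C1 with C6. By bond order is meant the Wiberg bond order in the IAO basis. For the energies, here the level is B3LYP-D3(BJ)/def2-SVP in the gas phase, energies are told in electronic energy and a barrier is measured from the complex of the two partners, save where something else is named. Once 25% of the stretch of the path in which the bonds change lies behind, the electronic energy at B3LYP-D3(BJ)/def2-SVP in the gas phase has come to 4.1 kcal/mol above the complex of the two partners; C3-C9 measures 2.59 Å (bond order 0.17), C1-C6 measures 2.57 Å (0.17).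

Where does the transition state lie? The transition state is reached at 34% of the stretch of the path in which the bonds change.

How high is that saddle point? The calculation gives a 4.5 kcal/mol barrier in electronic energy above the complex of the two partners at B3LYP-D3(BJ)/def2-SVP in the gas phase. Right beside it stands a 5.9 kcal/mol barrier in electronic energy above the complex of the two partners at ωB97M-V/def2-TZVP//B3LYP-D3(BJ)/def2-SVP in the gas phase.

How far have the forming bonds come at that saddle point? The two forming bonds have made 23% of their change in bond order at the transition state, on average: by that measure (under 40% early, over 60% late) it is early; where it lies on the way, in per cent of the stretch, is another measure.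

Do C3-C9 and C1-C6 change together or one after the other? Along the path C3-C9 and C1-C6 change together.

Back to the pairs C3 with C9 and C1 with C6. Once 97% of the stretch of the path in which the bonds change lies behind, the electronic energy at B3LYP-D3(BJ)/def2-SVP in the gas phase has come to 49.8 kcal/mol below the complex of the two partners; C3-C9 measures 1.67 Å (bond order 0.93), C1-C6 measures 1.66 Å (0.93). The path goes on beyond the point at 97% of that stretch: the energy there is still 12.8 kcal/mol above the minimum at the product end of the path. The step has a reaction energy that comes to -62.6 kcal/mol in electronic energy between the minima at the two ends of the path at B3LYP-D3(BJ)/def2-SVP in the gas phase.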